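The case discussed here sets the first reaction, `O=[N:6][CH2:11][CH2:2][OH:3]>>[CH2:11]=[CH2:2].O=[N:6][OH:3]`, beside the second reaction, `O[C@:12]1([CH3:1])C[C@H:14]1[OH:5]>>O[C:12](C[CH:14]=[O:5])=[CH2:1].[H][H]`. Each arrow runs from a single neutral molecule to two neutral products, and nowhere in either drawing is a formal charge written.

What goes into the first reaction is a nitroso alcohol, a chain of two carbons with a nitroso group at one end and a hydroxyl group at the other. The nitrogen of the nitroso group is N6, and it stands on the methylene carbon C11. The neighbouring methylene carbon, C2, bears the hydroxyl oxygen O3. Along the chain, N6 and O3 are three bonds apart, with C11 and C2 between them. Across the arrow the chain gives up both of its end groups. C11-N6 breaks, and C2-O3 breaks. O3-N6 forms in the same step, joining two atoms that share no bond in the reactant. C2-C11 rises to a double bond. The oxygen O3 has changed partner, from C2 to N6, and it keeps its own hydrogen on both sides of the arrow. What stands at the end and was absent at the start is a pair of molecules: ethene, built from C11, C2 and their four hydrogens, and nitrous acid, in which N6 still holds the oxygen of the nitroso group through its double bond and now carries O3 as well. None of the five bonds to hydrogen in the reactant is among the changes. Counted off the drawing, one bond forms, two bonds break and one rises to a double bond. In the calculated transition state the reacting atoms N6, C11, C2 and O3 form a ring of four atoms. The level is ωB97M-V/def2-TZVP on geometries from B3LYP-D3(BJ)/def2-SVP in the gas phase throughout; each barrier is counted from the minimum at the reactant end of the path. A frequency calculation at B3LYP-D3(BJ)/def2-SVP gives the zero-point and thermal terms; the temperature is 298.15 K. The first reaction's barrier in kcal/mol: electronic energy 67.4; with zero-point energy 64.5; enthalpy 64.4; free energy (harmonic, 1 atm) 66.0; free energy (low modes after Grimme, 1 M) 65.2.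

The second reaction starts from a ring: a cyclopropane diol with a methyl group on one of its ring carbons. The ring has three members, C12, C14 and a methylene carbon that carries no label. C12 bears a hydroxyl group, also unlabelled, and the methyl carbon C1, one of whose three hydrogens is H1. C14 bears a single hydrogen and the hydroxyl oxygen O5, whose hydrogen is H5. Both C12 and C14 are drawn with a defined configuration. C1-H1 breaks, O5-H5 breaks, and C12-C14 breaks, which opens the ring. H1-H5 forms in the same step, and the two hydrogens leave as a hydrogen molecule. C1-C12 rises to a double bond, and C14-O5 rises to a double bond. The organic product is an open chain of four carbons. At one end, C1 is now a terminal methylene group doubly bonded to C12, and the hydroxyl group on C12 makes that part of the chain an enol. At the other end, C14 and O5 make up an aldehyde group, with the hydrogen of C14 still in place. The unlabelled methylene carbon, a ring member in the reactant, links C12 and C14 in the product. The product has no stereocentre left. By the same count, one bond forms, three bonds break and two rise to double bonds. In the calculated transition state the reacting atoms H1, C1, C12, C14, O5 and H5 form a ring of six atoms. The second reaction's barrier in kcal/mol: electronic energy 66.1; with zero-point energy 60.3; enthalpy 60.0; free energy (harmonic, 1 atm) 60.5; free energy (low modes after Grimme, 1 M) 60.5.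

Each arrow has one species on its left and two on its right. Moving the standard state from 1 atm to 1 M leaves both free-energy barriers as they are: in each reaction one species goes in and one saddle point comes out. Apart from the standard state, the last step moves the first reaction's barrier by -0.8 and the second's by 0.0 kcal/mol: the low modes' treatment after Grimme.

Laid next to each other, the two drawings have several things in common. Each ends with a carbon-carbon double bond that the starting molecule lacks, and each starts from a molecule with a hydroxyl group. They part in much else. The first reaction starts from an open chain and holds a nitrogen; the second starts from a three-membered ring and holds none. Both bonds that break in the first reaction run from carbon to a heteroatom, and the bond that forms joins oxygen to nitrogen. In the second reaction the bonds that break join carbon to hydrogen, oxygen to hydrogen and carbon to carbon, and the bond that forms joins hydrogen to hydrogen. The first reaction splits its heavy atoms between two products; the second keeps all of them in one product and gives off a hydrogen molecule. Counting the bonds to hydrogen off the drawings gives five in the first reactant, four to carbon and one to oxygen, and eight in the second, six to carbon and two to oxygen. Side by side, the pair can be sorted by what stands at its changing bonds: in the second reaction a hydrogen is among the atoms whose bonds form or break, in the first reaction none is; both start from one molecule and end as more than one; the two are paired because their electronic barriers lie within 5.0 kcal/mol, their heavy atoms within three, they share no molecule and are not of one class. In electronic energy the first reaction's barrier is the higher by 1.3 kcal/mol, in free energy (low modes after Grimme, 1 M) by 4.7 kcal/mol: the gap has grown by 3.4 kcal/mol. Zero-point energy gives +2.9, the step to enthalpy +0.2, the step to free energy +1.1 and the last step -0.8 kcal/mol to the first reaction's barrier less the second's: in sum +3.4 kcal/mol, from +1.3 kcal/mol in electronic energy to +4.7 kcal/mol in free energy (low modes after Grimme, 1 M); a plus raises the first reaction's barrier against the second's. Of the four steps zero-point energy moves the gap most; among pairs of this kind (a hydrogen at the changing bonds in one reaction alone; both from one molecule to more than one) drawn as this one is, computed alike, in which one step leads at all, it is that step in 81 of every 100; what zero-point energy gives, the last step takes back in part. Adding zero-point energy moves the second reaction's barrier by -5.8 and the first reaction's by -2.9 kcal/mol: the second reaction's step is the lower by 2.9 kcal/mol. C1-H1 joins a hydrogen to the methyl carbon C1, which stands on the ring carbon C12 of the second reaction as drawn. Above 2,500 cm-1 the first reaction has five modes in the reactant and five at the saddle point, the second eight and six; in both the first count equals the number of bonds to hydrogen atoms; the second reaction has two such modes fewer at its saddle point and two bonds to hydrogen that break, C1-H1 and O5-H5; the first reaction has none fewer and none that breaks. Both drawings carry bonds to hydrogen beside the bonds between heavy atoms, and the calculation sorts the stretches of those bonds to hydrogen from everything else: the modes above 2,500 cm-1 move the first reaction's barrier by +0.7 and the second's by -9.9 kcal/mol: the second reaction's part is the lower by 10.6 kcal/mol; all other modes together move the first's by -3.6 and the second's by +4.1 kcal/mol. The present pair has H5 and H1 at the changing bonds of the second reaction, and as in 82 of 100 pairs of this kind, the reaction with a hydrogen among the atoms whose bonds form or break has the lower zero-point step; this share is counted over all pairs of the kind, and asks only which zero-point step is the lower. The modes above 2,500 cm-1 are the stretches of the bonds to hydrogen; in the second reaction the two bonds to hydrogen that break have no such stretch at the saddle point, and these stretches' zero-point energy comes off the barrier; of the 10.6 kcal/mol that the modes above 2,500 cm-1 put between the two zero-point steps, all other modes together take back 7.7 kcal/mol.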